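Study note on one step: `C=[C:1](C)[CH:8](C)[C:9](N)=[O:4]>>C=[C:1](C)[O:4]/[C:9](N)=[CH:8]\C`.

The forecaster pictured C1 leaving C8 and attaching to O4 in a single motion. On the drawing, C1 carries a methylene end and a methyl group and is bonded to C8. C8 carries a second methyl group and is bonded to C9, and C9 carries the amino group and is double-bonded to O4. On the right-hand side C1 sits on O4: C1-O4 forms and C8-C1 breaks, while C8-C9 rises to a double bond and C9-O4 drops to a single bond.

The forecaster pictured C1, C8, C9 and O4 as a four-centre arrangement at the transition state. It reasoned that a suprafacial shift of this kind would have no favourable orbital pathway, so the bonding at the transition state should be poor. The forecaster inferred its barrier from that poor bonding. It assumed that the methyl groups and the amino group would help a little and could not rescue the geometry.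

The forecaster then weighed the two ends of the step. It argued that the reactant would have two strong units, the amide carbonyl and the isolated alkene. It reasoned that the product would trade these for a weaker oxygen-vinyl bond and an electron-rich alkene. The step should be clearly uphill, and the forecaster concluded that the transition state would be late and look like the product. It expected C8-C1 to be largely broken and C1-O4 to be substantially formed by then. It guessed a distance for each of these bonds and expected the breaking C8-C1 to be somewhat longer than the forming C1-O4.

Now the calculation. Unless something else is named, an energy here is an electronic energy at B3LYP-D3(BJ)/def2-SVP in the gas phase, and a barrier is counted from the minimum at the reactant end of the path. For this step it arrives at a barrier of 83.3 kcal/mol in electronic energy above the minimum at the reactant end of the path at B3LYP-D3(BJ)/def2-SVP in the gas phase. The blind forecast of 52.0 kcal/mol for the barrier in electronic energy above the minimum at the reactant end of the path at B3LYP-D3(BJ)/def2-SVP in the gas phase came out 31.3 kcal/mol too low. Next comes a 31.0 kcal/mol reaction energy in electronic energy between the minima at the two ends of the path at B3LYP-D3(BJ)/def2-SVP in the gas phase.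

On to the geometry, beginning with the breaking bond. The path opens with C8-C1 at 1.52 Å at the reactant end of the path, and the stretch reaches C8-C1 at 2.02 Å at the transition state. The forecast of 2.25 Å for C8-C1 came out 0.23 Å too long. For the forming bond, the optimised structure has C1-O4 at 1.69 Å. The forecast of 1.95 Å for C1-O4 came out 0.26 Å too long. The other end of the path then has C1-O4 at 1.38 Å at the product end of the path.

Next, the electrons at the saddle point, with one convention to note: bond orders are Wiberg bond orders in the IAO basis and charges are IAO charges. The two bonds on the carbon skeleton's outer edge of the ring come in at a C1-O4 bond order of 0.57 at the transition state and a C8-C1 bond order of 0.49. The two bonds around C9 show a C8-C9 bond order of 1.15 and a C9-O4 bond order of 1.33.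

Three atoms are worth checking from one end to the saddle point. C1 has a charge of 0.04 e on C1 at the reactant end of the path, then a charge of 0.21 e on C1 at the transition state. C8 has a charge of -0.14 e on C8 at the reactant end of the path, then a charge of -0.30 e on C8 at the transition state. O4 has a charge of -0.48 e on O4 at the reactant end of the path, then a charge of -0.38 e on O4 at the transition state.

Progress of the bonds comes next. C1-O4 has made 56% of its change in bond order, and C8-C1 has made 50% of its change in bond order. The two forming and breaking bonds have made 53% of their change in bond order on average. Along the path the bonds change in one stage. As for the position of the saddle point, the blind forecast that the transition state would be late does not hold: the saddle point is central.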